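Notes to self on the ene-type step `C[CH2:5][C:7](N)=[CH2:1].[NH:8]=[CH2:4]>>C/[CH:5]=[C:7](/N)[CH2:1][CH2:4][NH2:8]`. Start with what is drawn. The first partner, `C[CH2:5][C:7](N)=[CH2:1]`, has a terminal methylene C1 double-bonded to C7. C7 carries an amino group and is also joined to C5. C5 is a methylene carbon that holds H5 and a methyl group. The other partner, `[NH:8]=[CH2:4]`, is as small as an imine gets: C4 is an unsubstituted methylene end, N8 carries a single hydrogen.

Now the bookkeeping toward the product `C/[CH:5]=[C:7](/N)[CH2:1][CH2:4][NH2:8]`. C1-C4 forms, which links the two molecules. N8-H5 forms and C5-H5 breaks, so the hydrogen passes from carbon to nitrogen. C1-C7 drops to a single bond. C7-C5 rises to a double bond, so the alkene has moved over by one position and the amino group still sits on an alkene carbon. C4-N8 drops to a single bond, leaving a primary amine at the chain end. At the saddle point the reacting atoms C1, C4, N8, H5, C5 and C7 form a ring of six atoms.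

All geometries come from one level, B3LYP-D3(BJ)/def2-SVP: the saddle point and the minima on both sides. Every other level is a single point on those structures.

Questions I want answered for later use. How high is the barrier at the level that found the geometries? What does each of the other levels give for it, and how big is each shift against the geometry's own level?

Convention for everything below: unless something else is named, an energy here is an electronic energy at B3LYP-D3(BJ)/def2-SVP in the gas phase, and a barrier is counted from the separated molecules.

For the starting value, the calculation finds a barrier in electronic energy above the separated molecules at B3LYP-D3(BJ)/def2-SVP in the gas phase that comes to 17.8 kcal/mol.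

Next, the level of the same name taken bare, same basis set, where the result is a barrier in electronic energy above the separated molecules at B3LYP/def2-SVP//B3LYP-D3(BJ)/def2-SVP in the gas phase that comes to 23.3 kcal/mol. As a shift: in electronic energy in the gas phase, the change from B3LYP-D3(BJ)/def2-SVP to B3LYP/def2-SVP//B3LYP-D3(BJ)/def2-SVP raises the barrier, counted from the separated molecules, by 5.5 kcal/mol.

Then the two levels with the triple-zeta basis set. The single points at the one yield a barrier in electronic energy above the separated molecules at M06-2X/def2-TZVP//B3LYP-D3(BJ)/def2-SVP in the gas phase that comes to 25.2 kcal/mol. Against the starting value, in electronic energy in the gas phase, the change from B3LYP-D3(BJ)/def2-SVP to M06-2X/def2-TZVP//B3LYP-D3(BJ)/def2-SVP raises the barrier, counted from the separated molecules, by 7.4 kcal/mol.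

The remaining level comes out with a barrier in electronic energy above the separated molecules at ωB97M-V/def2-TZVP//B3LYP-D3(BJ)/def2-SVP in the gas phase that comes to 26.3 kcal/mol. Here, in electronic energy in the gas phase, the change from B3LYP-D3(BJ)/def2-SVP to ωB97M-V/def2-TZVP//B3LYP-D3(BJ)/def2-SVP raises the barrier, counted from the separated molecules, by 8.5 kcal/mol.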